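One group is swapped and nothing else: the alkene `CC(=O)OC[C:8]1=[CH:5]CCCC1` carries an acetoxymethyl group on C8, and the alkene `O=[N+]([O-])[C:8]1=[CH:5]CCCC1` carries a nitro group on that same carbon. Both meet the same partner, `[CH:1]#[N+:9][NH-:4]`. The acetoxymethyl reaction is drawn as `[CH:1]#[N+:9][NH-:4].CC(=O)OC[C:8]1=[CH:5]CCCC1>>CC(=O)OC[C@@:8]12CCCC[C@@H:5]1[NH:4][N:9]=[CH:1]2`, and the nitro reaction as `[CH:1]#[N+:9][NH-:4].O=[N+]([O-])[C:8]1=[CH:5]CCCC1>>O=[N+]([O-])[C@@:8]12CCCC[C@@H:5]1[NH:4][N:9]=[CH:1]2`.

Reading the drawings, two new bonds close a five-membered ring. C1-C8 forms at the carbon that holds the group, and N4-C5 forms at its neighbour in the alkene. C8-C5, the double bond of the alkene, drops to a single bond, and C1-N9, the triple bond of the partner, drops to a double bond. The swapped group stands on C8, an atom that gains a bond.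

What does the swap do to the barrier? Does it touch C1-C8 alone, or N4-C5 on the neighbouring carbon as well? And where does each reaction end up?

Start with the barrier. For the energies, here the level is ωB97M-V/def2-TZVP//B3LYP-D3(BJ)/def2-SVP in the gas phase, energies are told in electronic energy and a barrier is measured from the separated molecules, save where something else is named. In the calculation, from the acetoxymethyl member to the nitro member the barrier in electronic energy above the separated molecules at ωB97M-V/def2-TZVP//B3LYP-D3(BJ)/def2-SVP in the gas phase goes down by 3.6 kcal/mol, from 10.1 kcal/mol to 6.5 kcal/mol.

Now the two transition states, one bond at a time, beginning at the carbon that holds the group. In the optimised structures, C1-C8 at the transition state of the nitro member, 2.31 Å, is longer than that bond at the transition state of the acetoxymethyl member, 2.23 Å. Then the neighbouring carbon: N4-C5 at the transition state of the nitro member, 2.27 Å, is shorter than that bond at the transition state of the acetoxymethyl member, 2.46 Å.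

By bond order is meant the Wiberg bond order in the IAO basis, at B3LYP-D3(BJ)/def2-SVP. How do the two new bonds stand against each other in the nitro member? At the transition state of the nitro member, N4-C5 and C1-C8 are about equally far along. Where on the path do the two saddle points stand? The transition state is early in both members. Set side by side, the two members are about the same in the mean share of their change in bond order that the two forming bonds have made and the synchronicity, all at the transition state.

Turning to the products, the reaction energy in electronic energy between the separate, relaxed molecules of the two sides at ωB97M-V/def2-TZVP//B3LYP-D3(BJ)/def2-SVP in the gas phase for the acetoxymethyl member, -67.2 kcal/mol, and that for the nitro member, -66.5 kcal/mol, are about the same. Back to the barriers once again, the barrier in electronic energy above the separated molecules at B3LYP-D3(BJ)/def2-SVP in the gas phase for the nitro member, 3.1 kcal/mol, is lower than that for the acetoxymethyl member, 5.9 kcal/mol.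

Does the barrier go along with one of the forming bond distances at the transition state?

In this pair the lower barrier in electronic energy above the separated molecules at ωB97M-V/def2-TZVP//B3LYP-D3(BJ)/def2-SVP in the gas phase goes with the shorter N4-C5 distance at the transition state.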